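Notes to self, one step to keep straight: `C[C@H]1[C@@H](Br)[C@@H:8]2[C:7](=O)[O:2][C@H:5]1[CH:3]=[CH:4]2>>O=[C:7]=[O:2].C[C@H]1[C@@H](Br)[CH:8]=[CH:4][CH:3]=[CH:5]1`.

The forecaster thought that carbon dioxide would leave in one event, with C5-O2 and C8-C7 breaking at the same time. As drawn, from left to right, this step is a retro-Diels-Alder loss of carbon dioxide from the bicyclic adduct of a 2-pyrone and an alkene.

First, what the drawing itself gives. The reactant is a bicyclic lactone built on a six-membered carbocycle, and one ring carbon bears the methyl group while its neighbour bears the bromine. C7 and O2 form the ester bridge. C7 is attached to C8, O2 is attached to C5, and C3 and C4 share the double bond of the ring. Two bonds break as drawn: C8-C7 and C5-O2. On the product side, C8-C4 and C3-C5 rise to double bonds, C4-C3 drops to a single bond, and O2-C7 rises to a double bond in carbon dioxide.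

Back to the forecast, starting with the energy. The forecaster expected the step to run downhill. It reasoned that carbon dioxide is very stable and that the new diene is conjugated. Two sigma bonds would still have to stretch in one transition state, so the forecaster expected a clear barrier all the same. The forecaster reasoned that this barrier should sit under that of an all-carbon analogue because the polar carbon-oxygen bond should cleave more easily. It also argued that the ester carbon would already be on its way toward the linear product.

Then the geometry. The forecaster expected an unequal transition state because the two breaking bonds differ in polarity. It judged the carbon-oxygen bond to be the weaker and more polarized one. The forecaster argued that carbon-carbon bonds need more elongation before they are effectively broken. C8-C7 should therefore be the more stretched of the two in absolute terms, and C5-O2 should be the less stretched. The forecaster concluded that a clearly downhill step that still needed real bond breaking would have a central transition state.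

Now the optimised structures, one bond at a time. On the carbon-carbon side, the path runs from C8-C7 at 1.53 Å at the reactant end of the path to C8-C7 at 1.79 Å at the transition state. The forecast of 2.30 Å for C8-C7 is 0.51 Å longer than the calculated value.

The carbon-oxygen bond of the bridge comes next, with C5-O2 at 1.45 Å at the reactant end of the path and then C5-O2 at 2.19 Å at the transition state. The forecast of 2.05 Å for C5-O2 is 0.14 Å shorter than the calculated value and counts as a hit. The forecast that C8-C7 would be the more stretched of the two bonds does not hold: C5-O2 is stretched further.

Distances cover only part of this, so on to the bonding. For these notes, the charges are IAO charges and the bond orders are of Wiberg's kind, in the IAO basis, at B3LYP-D3(BJ)/def2-SVP. The two breaking bonds show a C8-C7 bond order of 0.59 at the transition state and a C5-O2 bond order of 0.27. Around the carbocycle, the same structure has a C8-C4 bond order of 1.24, a C3-C5 bond order of 1.42 and a C4-C3 bond order of 1.47. In the departing bridge there is an O2-C7 bond order of 1.51.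

How far has each breaking bond come? C8-C7 stands at 36% of its change in bond order. C5-O2 stands at 70% of its change in bond order. The two breaking bonds have made 53% of their change in bond order on average. The blind forecast that the transition state would be central holds: the transition state is central. On the sequence of events, along the path C8-C7 lags behind C5-O2, and the path has a single stage.

Energies go at the end of these notes. Unless the sentence names something else, read every energy as electronic energy with zero-point energy at ωB97M-V/def2-TZVP on geometries from B3LYP-D3(BJ)/def2-SVP in the gas phase and every barrier as measured from the minimum at the reactant end of the path. Overall, the step comes with a reaction energy that comes to -11.6 kcal/mol in electronic energy with zero-point energy between the minima at the two ends of the path at ωB97M-V/def2-TZVP//B3LYP-D3(BJ)/def2-SVP in the gas phase. For the climb itself, the calculation has a barrier that comes to 36.0 kcal/mol in electronic energy with zero-point energy above the minimum at the reactant end of the path at ωB97M-V/def2-TZVP//B3LYP-D3(BJ)/def2-SVP in the gas phase. The blind forecast of 31.0 kcal/mol for the barrier in electronic energy with zero-point energy above the minimum at the reactant end of the path at ωB97M-V/def2-TZVP//B3LYP-D3(BJ)/def2-SVP in the gas phase lies 5.0 kcal/mol under the calculated value.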